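The bonds to make and break carry their atom labels in the drawing: `[CH:6]#[N+:9][NH-:1].C[C:8](C#N)=[CH2:5]>>C[C@:8]1(C#N)[CH:6]=[N:9][NH:1][CH2:5]1`. As drawn, from left to right, this step is a 1,3-dipolar cycloaddition of a nitrile imine to an alkene.

C6-C8 and N1-C5 are the two new bonds on the product side. Nothing breaks outright: C8-C5 drops to a single bond, and C6-N9 drops to a double bond. In the nitrile imine, C6 carries one hydrogen and a triple bond to N9, N9 carries the formal positive charge, and N1 carries one hydrogen and the formal negative charge. The alkene has its double bond between C5, a methylene end, and C8, which carries a methyl group and a cyano group. The product is a neutral five-membered ring of C8, C6, N9, N1 and C5. In that ring, C8 is a stereocentre, drawn as a single configuration.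

By reaction energy is meant the difference between the separate, relaxed molecules of the two sides; the geometries come from B3LYP-D3(BJ)/def2-SVP and stay the same at both levels; all energies are electronic energies in the gas phase. The reaction energy of this step is -58.2 kcal/mol at B3LYP-D3(BJ)/def2-SVP, -64.3 kcal/mol at ωB97M-V/def2-TZVP: a shift of -6.1 kcal/mol. In this class, with 323 steps counted, the shift has its median at -5.1 kcal/mol; -6.4 kcal/mol to -2.9 kcal/mol holds eight of ten; this step, one of those counted, lies inside that span. On a further step of the class, its reaction energy at B3LYP-D3(BJ)/def2-SVP less 5.1 kcal/mol stands for the one at ωB97M-V/def2-TZVP, give or take 2.2 kcal/mol, that span's farthest reach from its median; the margin tells how well the one level can stand in for the other in this class, not how accurate either is. For this step the rule yields -58.2 kcal/mol less 5.1 kcal/mol, that is -63.3 kcal/mol, where ωB97M-V/def2-TZVP gives -64.3 kcal/mol, 1.0 kcal/mol away, inside the margin.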